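Student: Which number do I call the barrier of this step, when one saddle point can be quoted in several ways?

Tutor: Let us take the drawing before any energy, and read it slowly: `CC(C)(C)[C:5]1([Se@:3](C)=[O:7])CC[CH2:2]1>>C[Se:3][OH:7].CC(C)(C)[C:5]1=[CH:2]CC1`. C5 is a carbon of a four-membered ring. It bears a tert-butyl group and the selenium atom Se3, and Se3 in turn bears a methyl group and the oxygen O7. C2 is the ring neighbour of C5, and H2 stands on C2. The step drawn here, read from left to right, is a selenoxide syn elimination. H2-O7 forms, H2-C2 and C5-Se3 break, Se3-O7 drops to a single bond, and C2-C5 rises to a double bond. The two products are `C[Se]O` and `CC(C)(C)C1=CCC1`.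

So what can you ask? How high is the saddle point above the reactant? How does that height move from one kind of energy to the next? What do other levels make of the same geometries, and what does a surrounding solvent model do?

Here is the reference for what comes: the level is ωB97M-V/def2-TZVP//B3LYP-D3(BJ)/def2-SVP in the gas phase, the energies are given in electronic energy and a barrier is counted from the reactant at its lowest located minimum, unless something else is named. On that footing, the step has a 24.5 kcal/mol barrier at ωB97M-V/def2-TZVP//B3LYP-D3(BJ)/def2-SVP in the gas phase, in electronic energy, above the reactant at its lowest located minimum. Now walk through the kinds of energy, beginning with the vibrations at their lowest level. Adding the zero-point term, the step shows a 20.7 kcal/mol barrier at ωB97M-V/def2-TZVP//B3LYP-D3(BJ)/def2-SVP in the gas phase, in electronic energy with zero-point energy, above the reactant at its lowest located minimum.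

The enthalpy of activation is the difference in heat content between the saddle point and the reactant, with the thermal energy of each included. For this step, the enthalpy gives a 20.6 kcal/mol barrier at ωB97M-V/def2-TZVP//B3LYP-D3(BJ)/def2-SVP in the gas phase, in enthalpy, above the reactant at its lowest located minimum. Free energy comes next, and the calculation places a 20.5 kcal/mol barrier at ωB97M-V/def2-TZVP//B3LYP-D3(BJ)/def2-SVP in the gas phase, in free energy (harmonic, 1 atm), above the reactant at its lowest located minimum. Treating the low modes differently, we arrive at a 20.4 kcal/mol barrier at ωB97M-V/def2-TZVP//B3LYP-D3(BJ)/def2-SVP in the gas phase, in free energy (low modes after Grimme, 1 atm), above the reactant at its lowest located minimum. The standard state is the remaining choice, and here the step has a 20.5 kcal/mol barrier at ωB97M-V/def2-TZVP//B3LYP-D3(BJ)/def2-SVP in the gas phase, in free energy (harmonic, 1 M), above the reactant at its lowest located minimum, beside a 20.4 kcal/mol barrier at ωB97M-V/def2-TZVP//B3LYP-D3(BJ)/def2-SVP in the gas phase, in free energy (low modes after Grimme, 1 M), above the reactant at its lowest located minimum.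

The level that produced the geometries allows the same comparison. There, at B3LYP-D3(BJ)/def2-SVP in the gas phase, electronic energy with zero-point energy in place of electronic energy lowers the barrier, counted from the reactant at its lowest located minimum, by 3.8 kcal/mol, and at B3LYP-D3(BJ)/def2-SVP in the gas phase, enthalpy in place of electronic energy lowers the barrier, counted from the reactant at its lowest located minimum, by 3.9 kcal/mol. Then, at B3LYP-D3(BJ)/def2-SVP in the gas phase, free energy (harmonic, 1 atm) in place of electronic energy lowers the barrier, counted from the reactant at its lowest located minimum, by 4.0 kcal/mol, and at B3LYP-D3(BJ)/def2-SVP in the gas phase, free energy (low modes after Grimme, 1 atm) in place of electronic energy lowers the barrier, counted from the reactant at its lowest located minimum, by 4.1 kcal/mol.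

Next, hold the structures fixed and change only the method applied to them. Keeping the structures of the saddle point and of the minima on both sides as B3LYP-D3(BJ)/def2-SVP gave them, the barrier in electronic energy above the reactant at its lowest located minimum in the gas phase is 17.0 kcal/mol at B3LYP-D3(BJ)/def2-SVP, 22.5 kcal/mol at M06-2X/6-31G(d), 23.7 kcal/mol at M06-2X/def2-TZVP and 24.5 kcal/mol at ωB97M-V/def2-TZVP. Measured one way, from B3LYP-D3(BJ)/def2-SVP to M06-2X/6-31G(d)//B3LYP-D3(BJ)/def2-SVP the barrier, counted from the reactant at its lowest located minimum, rises by 5.5 kcal/mol; both barriers are in electronic energy in the gas phase. Measured another way, from B3LYP-D3(BJ)/def2-SVP to M06-2X/def2-TZVP//B3LYP-D3(BJ)/def2-SVP the barrier, counted from the reactant at its lowest located minimum, rises by 6.7 kcal/mol; both barriers are in electronic energy in the gas phase.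

Now surround the molecule with a continuum. For one solvent, the barrier, counted from the reactant at its lowest located minimum, rises by 2.7 kcal/mol on the way from the gas phase into a conductor-like polarizable continuum model of acetonitrile, at B3LYP-D3(BJ)/def2-SVP, in electronic energy. With the second model of that solvent, the barrier, counted from the reactant at its lowest located minimum, rises by 2.2 kcal/mol on the way from the gas phase into the SMD (solvation model based on density) continuum model of acetonitrile, at B3LYP-D3(BJ)/def2-SVP, in electronic energy. Turning to the other solvent, the barrier, counted from the reactant at its lowest located minimum, rises by 1.5 kcal/mol on the way from the gas phase into a conductor-like polarizable continuum model of toluene, at B3LYP-D3(BJ)/def2-SVP, in electronic energy. Its second model completes the set: the barrier, counted from the reactant at its lowest located minimum, moves by 0.8 kcal/mol on the way from the gas phase into the SMD (solvation model based on density) continuum model of toluene, at B3LYP-D3(BJ)/def2-SVP, in electronic energy: the two values count as about the same.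

Where does the step lead? The path has a -7.2 kcal/mol reaction energy at B3LYP-D3(BJ)/def2-SVP in the gas phase, in electronic energy, between the minima at the two ends of the path. It also has a -4.6 kcal/mol reaction energy at ωB97M-V/def2-TZVP//B3LYP-D3(BJ)/def2-SVP in the gas phase, in electronic energy, between the minima at the two ends of the path.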